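`C[Se@@:8](=[O:4])[CH2:7][CH2:5]C(F)(F)C(F)(F)F`

In the reactant as drawn, Se8 carries a methyl group, the doubly bonded O4 and the methylene carbon C7, and next to C7 stands C5, which bears H5 and a perfluoroethyl group. The step is drawn as `C[Se@@:8](=[O:4])[CH2:7][CH2:5]C(F)(F)C(F)(F)F>>C[Se:8][OH:4].FC(F)(F)C(F)(F)[CH:5]=[CH2:7]`. The step drawn here, read from left to right, is a selenoxide syn elimination. In this step H5-O4 forms, H5-C5 breaks and C7-Se8 breaks. C5-C7 rises to a double bond and Se8-O4 drops to a single bond. The reacting atoms form a ring of five atoms at the transition state.

The forecaster reasoned that the perfluoroethyl group would acidify H5 and assist its transfer to oxygen. The forecaster reasoned that the group would also work against positive character at C5 and leave the alkene less stable than an alkyl-substituted one. The forecaster expected these effects to cancel in part. The forecaster expected a barrier above that of a plain alkyl selenoxide, because the new double bond would conjugate with nothing and would stand next to a fluorinated carbon. The forecaster reasoned that the weak bond from selenium to carbon and the strong new bond from oxygen to hydrogen would make the step favourable. The forecaster expected the electron-poor alkene to trim that gain and leave the step downhill.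

For what follows, energies are given in electronic energy at ωB97M-V/def2-TZVP//B3LYP-D3(BJ)/def2-SVP in the gas phase, unless something else is named, and a barrier is counted from the reactant at its lowest located minimum. The calculation arrives at a barrier in electronic energy above the reactant at its lowest located minimum at ωB97M-V/def2-TZVP//B3LYP-D3(BJ)/def2-SVP in the gas phase that comes to 24.3 kcal/mol. The blind forecast of 22.0 kcal/mol for the barrier in electronic energy above the reactant at its lowest located minimum at ωB97M-V/def2-TZVP//B3LYP-D3(BJ)/def2-SVP in the gas phase lies 2.3 kcal/mol under the calculated value.

Zero-point energy enters first, with a barrier in electronic energy with zero-point energy above the reactant at its lowest located minimum at ωB97M-V/def2-TZVP//B3LYP-D3(BJ)/def2-SVP in the gas phase that comes to 20.7 kcal/mol. Enthalpy brings a barrier in enthalpy above the reactant at its lowest located minimum at ωB97M-V/def2-TZVP//B3LYP-D3(BJ)/def2-SVP in the gas phase that comes to 20.6 kcal/mol. The harmonic treatment of free energy yields a barrier in free energy (harmonic, 1 atm) above the reactant at its lowest located minimum at ωB97M-V/def2-TZVP//B3LYP-D3(BJ)/def2-SVP in the gas phase that comes to 21.2 kcal/mol. With the low modes treated after Grimme, the saddle point stands at a barrier in free energy (low modes after Grimme, 1 atm) above the reactant at its lowest located minimum at ωB97M-V/def2-TZVP//B3LYP-D3(BJ)/def2-SVP in the gas phase that comes to 20.9 kcal/mol. The standard state of a free energy for a dissolved species is unit molar concentration, where that of a gas is unit pressure. On the molar footing, the harmonic treatment has a barrier in free energy (harmonic, 1 M) above the reactant at its lowest located minimum at ωB97M-V/def2-TZVP//B3LYP-D3(BJ)/def2-SVP in the gas phase that comes to 21.2 kcal/mol. The treatment after Grimme has a barrier in free energy (low modes after Grimme, 1 M) above the reactant at its lowest located minimum at ωB97M-V/def2-TZVP//B3LYP-D3(BJ)/def2-SVP in the gas phase that comes to 20.9 kcal/mol.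

The same geometries can be taken to other levels. On the geometries optimised at B3LYP-D3(BJ)/def2-SVP, the saddle point's and those of the minima on both sides, the barrier in electronic energy above the reactant at its lowest located minimum in the gas phase comes to 17.4 kcal/mol at B3LYP-D3(BJ)/def2-SVP, 23.4 kcal/mol at M06-2X/def2-TZVP, 21.5 kcal/mol at PBE0-D3(BJ)/def2-TZVP and 24.3 kcal/mol at ωB97M-V/def2-TZVP. Taken one at a time, in electronic energy in the gas phase, the change from B3LYP-D3(BJ)/def2-SVP to M06-2X/def2-TZVP//B3LYP-D3(BJ)/def2-SVP raises the barrier, counted from the reactant at its lowest located minimum, by 6.0 kcal/mol. In the same comparison, in electronic energy in the gas phase, the change from B3LYP-D3(BJ)/def2-SVP to PBE0-D3(BJ)/def2-TZVP//B3LYP-D3(BJ)/def2-SVP raises the barrier, counted from the reactant at its lowest located minimum, by 4.1 kcal/mol.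

The last variation is the medium. Going from the gas phase to a conductor-like polarizable continuum model of acetonitrile at B3LYP-D3(BJ)/def2-SVP, in electronic energy, raises the barrier, counted from the reactant at its lowest located minimum, by 2.1 kcal/mol, and going from the gas phase to the SMD (solvation model based on density) continuum model of acetonitrile at B3LYP-D3(BJ)/def2-SVP, in electronic energy, raises the barrier, counted from the reactant at its lowest located minimum, by 1.4 kcal/mol. With the other solvent, going from the gas phase to a conductor-like polarizable continuum model of toluene at B3LYP-D3(BJ)/def2-SVP, in electronic energy, raises the barrier, counted from the reactant at its lowest located minimum, by 1.1 kcal/mol, and going from the gas phase to the SMD (solvation model based on density) continuum model of toluene at B3LYP-D3(BJ)/def2-SVP, in electronic energy, moves the barrier, counted from the reactant at its lowest located minimum, by 0.7 kcal/mol, which counts as about the same.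

The step then leads to its products. The path shows a reaction energy in electronic energy between the minima at the two ends of the path at ωB97M-V/def2-TZVP//B3LYP-D3(BJ)/def2-SVP in the gas phase that comes to 1.7 kcal/mol. It also shows a reaction energy in electronic energy between the minima at the two ends of the path at B3LYP-D3(BJ)/def2-SVP in the gas phase that comes to -1.1 kcal/mol. The separate molecules show a reaction energy in electronic energy between the separate, relaxed molecules of the two sides at ωB97M-V/def2-TZVP//B3LYP-D3(BJ)/def2-SVP in the gas phase that comes to 4.4 kcal/mol. The blind forecast of -6.0 kcal/mol for the reaction energy in electronic energy between the separate, relaxed molecules of the two sides at ωB97M-V/def2-TZVP//B3LYP-D3(BJ)/def2-SVP in the gas phase lies 10.4 kcal/mol under the calculated value.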